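`O=[N+]([O-])[C@@H]1C[C@H:5]2[N:2]=[N:8][C@@H:6]1[CH:7]=[N:9]2>>O=[N+]([O-])[C@@H]1C[CH:5]=[N:9][CH:7]=[CH:6]1.[N:8]#[N:2]`

`C1C[C@H:5]2[N:2]=[N:8][C@@H:6]1[CH:7]=[N:9]2>>C1C[CH:5]=[N:9][CH:7]=[CH:6]1.[N:8]#[N:2]`

The two reactions shown share their class: either one, taken from left to right as drawn, is a retro-Diels-Alder loss of dinitrogen from the bridged adduct of an azine and an alkene or allene.

In both the nitro member and the hydrogen member, the left-hand side is a single bridged bicycle. Its bridgehead carbons, C5 and C6, are linked by three bridges of two atoms each: N2 and N8 joined by a double bond, C7 and N9 joined by a double bond, and a saturated pair of carbons. The right-hand side of each reaction holds two molecules: dinitrogen, made of N8 and N2, and a six-membered ring containing C5, N9, C7, C6 and the two saturated carbons. The bonds C6-N8 and N2-C5 break. N8-N2 rises to a triple bond, C6-C7 and C5-N9 each rise to a double bond, and N9-C7 drops to a single bond. The changed group stands on the saturated carbon bonded to C6: the nitro member carries a nitro group there, and the hydrogen member carries a hydrogen atom in the same place. On the left-hand side, this carbon is next to bridgehead C6, and a methylene carbon separates it from C5. On the right-hand side, it is still next to C6, and the same methylene carbon separates it from C5.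

The same structures, those optimised in the gas phase, are used in both media; one definition serves both members: right-hand side less left-hand side, taken between the separate, relaxed molecules of the two sides; the four reaction energies are electronic energies, computed at B3LYP-D3(BJ)/def2-SVP; two reaction energies within 1.0 kcal/mol of each other are too close to call; otherwise the more negative one is named as the lower.

In the gas phase the reaction energy of the nitro member is -32.6 kcal/mol and that of the hydrogen member -30.2 kcal/mol; the difference comes to 2.4 kcal/mol, and the lower value belongs to the nitro member.

Taken in a conductor-like polarizable continuum model of acetonitrile, the reaction energy is -30.9 kcal/mol in the nitro member's case and -27.3 kcal/mol in the hydrogen member's, so that the nitro member lies 3.6 kcal/mol lower.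

The difference, the hydrogen member's reaction energy less the nitro member's, is what a formal exchange would cost or give: the hydrogen member's reaction forwards together with the nitro member's backwards.

From the gas phase to the conductor-like model of acetonitrile, +1.7 kcal/mol is the shift of the nitro member's reaction energy and +2.9 kcal/mol that of the hydrogen member's; with its sign, the difference is +2.4 kcal/mol before and +3.6 kcal/mol after the change, 1.2 kcal/mol apart.

The count for this class covers 416 pairs built from 385 reactions: a reaction energy shifts by 2.4 kcal/mol in the median, a difference by 0.3 kcal/mol (sizes only); eight in ten differences change by 0.7 kcal/mol at most; a lower member is named in the gas phase in 191 pairs; in the conductor-like model of acetonitrile that member stays lower in 157, gives way in none, and the call is too close in 34; this pair is one of the pairs counted for the class.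

In the case of one more pair from this class, estimate the difference in the conductor-like model of acetonitrile by the one in the gas phase; eight times out of ten the two lie within 0.7 kcal/mol; the ranking is kept in 157 of 191 ranked pairs; for a single reaction energy the median shift is 2.4 kcal/mol: at least twice a difference's 0.3 kcal/mol; the 0.7 kcal/mol reflects how the differences scatter, not how accurate the continuum model is.

Held against that rule, this pair's difference changes by 1.2 kcal/mol, outside the rule's 0.7 kcal/mol; in the gas phase as in the conductor-like model of acetonitrile, the lower reaction energy belongs to the nitro member.

How often such an estimate holds was counted on some computed cases of the class; for further cases it may hold less often.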